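Let us put the step on the board: `Clc1cc(ccc1)[C:6](=[CH2:4])[C@H](c1ccccc1)c1ccccn1.C1CCC[CH:8]C1>>C1[CH:8]([CH2:4][C:6]([C@H](c2ccccc2)c2ncccc2)c2cc(ccc2)Cl)CCCC1`. We begin with the bonds. C4-C8 forms, and C4-C6 becomes a single bond; no bond is drawn as breaking. The step is an addition of a carbon radical to the unsubstituted end of a vinyl arene.

Now the neighbours of the reacting atoms. In the substrate, C4 is a methylene carbon with two hydrogens. C6 carries a benzene ring with a chlorine in the meta position, and also a saturated carbon bearing one hydrogen, a phenyl ring and a pyridine ring. In the cyclohexyl radical, C8 is a ring carbon with one hydrogen and the unpaired electron. In the product, the unpaired electron sits on C6.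

We have two questions for the transition state. How close do C4 and C8 stand there? And how far has C4-C6 stretched from its drawn double bond? The optimised structure shows a C4-C8 length of 2.27 Å at the transition state, with C4-C6 at 1.36 Å in the transition structure. We write the flanking pictures beside it: C4-C6 at 1.33 Å at the path's reactant end and C4-C6 at 1.50 Å at the product end of the path. Next to these goes C4-C8 at 1.56 Å at the path's end.

How high is the climb? For the energies, the measure is gas-phase electronic energy, from the complex of both partners. The source of the energies and structures is the neural network potential OrbMol v2. For this addition, we find a 6.5 kcal/mol barrier. And where does the step finish? The calculation shows a -25.6 kcal/mol reaction energy, between the path's two minima. The barrier starts from one arrangement and conformer of the partners, and a lower one is not ruled out. The potential mimics ωB97M-V in def2-TZVPD.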